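Propyl member: `CCC[C:3]1=[C:8](C)[CH2:6][S:9](=O)(=O)[CH2:2]1>>CCC[C:3]([C:8](C)=[CH2:6])=[CH2:2].O=[S:9]=O`. Methoxycarbonyl member: `COC(=O)[C:3]1=[C:8](C)[CH2:6][S:9](=O)(=O)[CH2:2]1>>COC(=O)[C:3]([C:8](C)=[CH2:6])=[CH2:2].O=[S:9]=O`. The two reactions shown share their class: either one, taken from left to right as drawn, is a cheletropic loss of sulfur dioxide from a 3-sulfolene to a diene.

One group is all that separates the two: C3 carries a propyl group in the propyl member and a methoxycarbonyl group in the methoxycarbonyl member. Left-hand side, in each case: a single molecule, a five-membered ring of C2, C3, C8, C6 and S9, with a double bond between C3 and C8 and two oxygens on S9. Right-hand side, in each case: two separate molecules, an open-chain diene and sulfur dioxide, whose sulfur is S9. Two bonds are gone on the right, C6-S9 and C2-S9, and with them the ring. C3-C2 rises to a double bond. C6-C8 rises to a double bond. C8-C3 drops to a single bond. The diene runs C2, C3, C8, C6, with C2 and C6 as its methylene ends. Now the place of the changed group: it sits directly on C3, an atom whose bonds change. On the left, C3 is a ring atom next to C2 and C8, with C2 between it and S9. On the right, C3 is an inner carbon of the diene, next to C2 and C8. The atom attached to C3 is a chain methylene carbon in the propyl member and the carbonyl carbon in the methoxycarbonyl member.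

Two reaction energies within 1.0 kcal/mol of each other are too close to call; otherwise the more negative one is named as the lower; reactants and products keep their gas-phase structures, and the solvent model is applied to these in a single-point calculation; for both members the reaction energy is taken between the separate, relaxed molecules of the two sides, right-hand side less left-hand side; the reaction energies compared are electronic ones, from the single level B3LYP-D3(BJ)/def2-SVP. In the gas phase the propyl member shows a reaction energy of 11.6 kcal/mol, the methoxycarbonyl member one of 12.8 kcal/mol; the difference comes to 1.2 kcal/mol, and the lower value belongs to the propyl member. Taken in a conductor-like polarizable continuum model of toluene, the reaction energy is 13.7 kcal/mol in the propyl member's case and 14.8 kcal/mol in the methoxycarbonyl member's; the propyl member's reaction energy is the lower of the two, by 1.1 kcal/mol. The difference, the methoxycarbonyl member's reaction energy less the propyl member's, is itself a reaction energy: that of a formal exchange, the methoxycarbonyl member's reaction run forwards and the propyl member's run backwards. On going from the gas phase to the conductor-like model of toluene the reaction energy of the propyl member shifts by +2.1 kcal/mol, the one of the methoxycarbonyl member by +2.0 kcal/mol; with its sign, the difference is +1.2 kcal/mol before and +1.1 kcal/mol after the change, 0.1 kcal/mol apart. For this class the count runs over 365 pairs, which draw on 285 reactions: the median shift of a reaction energy is 1.7 kcal/mol in size, the median change of a difference 0.2 kcal/mol; eight in ten differences change by 0.5 kcal/mol or less; a lower member can be named in the gas phase in 269 pairs: in the conductor-like model of toluene the same member is lower in 262, the other in none, and the call is too close in 7; this pair was itself counted. In the case of one more pair from this class, carry the difference in the gas phase over unchanged; eight times out of ten the difference in the conductor-like model of toluene lies within 0.5 kcal/mol of that; in 262 of the 269 ranked pairs the lower member stays the same; the 0.2 kcal/mol of a difference compares with 1.7 kcal/mol for a reaction energy on its own: at least double; whether the continuum model is right in itself, these counts do not say. For this pair the rule is off by 0.1 kcal/mol, a miss within the 0.5 kcal/mol that covers eight pairs in ten; in the gas phase as in the conductor-like model of toluene, the lower reaction energy belongs to the propyl member.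

How often such an estimate holds was counted on some computed cases of the class; for further cases it may hold less often.

The gas-phase reaction energies are better taken from ωB97M-V/def2-TZVP, which on the same geometries gives +19.9 kcal/mol for the propyl member and +21.9 kcal/mol for the methoxycarbonyl member.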